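In `C[N:8]([CH2:3][CH:7]=O)[C:5](C)(C)[CH3:2]` the nitrogen N8 carries three carbon groups: a methyl group, a tert-butyl group whose central carbon is C5, and the methylene carbon C3, which is joined in turn to the aldehyde carbon C7. One of the methyl carbons on C5 is C2, and it bears the hydrogen H2. The labelled reaction is `C[N:8]([CH2:3][CH:7]=O)[C:5](C)(C)[CH3:2]>>C[C:5](C)=[CH2:2].C[N:8]=[CH2:3].O=[CH2:7]`. Read off the drawing, three bonds break, namely C2-H2, C5-N8 and C3-C7, and one bond, C7-H2, forms. C5-C2 rises to a double bond in `[CH2:2]=[C:5](C)C`, C3-N8 rises to a double bond in `[CH2:3]=[N:8]C`, and C7 leaves with H2 as `[CH2:7]=O`. The reacting atoms H2, C2, C5, N8, C3 and C7 close a ring of six atoms at the transition state.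

From the structures alone a forecaster sketched what should happen. The forecaster reasoned that three sigma bonds are given up for one new sigma bond and two pi bonds. It reasoned that a carbonyl carbon is an unnatural place to receive a hydrogen, so the barrier should be high. The forecaster thought that the two methyl groups on C5 would help the departing carbon take on alkene character, and that the lone pair on N8 would weaken C3-C7. On timing, the hydrogen was expected to leave C2 before being firmly bound to C7. The forecaster judged that breaking and forming are balanced, so the transition state should be central. The path was nevertheless expected to run in two stages through its single transition state, with hydrogen motion and C3-C7 cleavage coming first and the rupture of C5-N8 expected to finish beyond the top.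

Two conventions are needed to follow the computed path. For the energies, what follows is electronic energy at B3LYP-D3(BJ)/def2-SVP in the gas phase wherever nothing else is named, with each barrier counted from the minimum at the reactant end of the path. For the bonds, the bond orders are of Wiberg's kind, in the IAO basis.

The place to look on the way up is the ring itself, where H2 stands between C2 and C7 and the two heavy-atom bonds to be cleaved lie on either side of N8 and C3: at 24% of the stretch of the path in which the bonds change the electronic energy at B3LYP-D3(BJ)/def2-SVP in the gas phase is 43.7 kcal/mol above the minimum at the reactant end of the path, with C7-H2 at 1.72 Å (bond order 0.08), C2-H2 at 1.07 Å (0.87), C5-N8 at 1.78 Å (0.83), C3-C7 at 1.88 Å (0.77).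

The next thing to inspect is the top of the profile, with the same four bonds in view. In the calculation, at 56% of that stretch the energy is 80.8 kcal/mol, with C7-H2 at 1.28 Å (bond order 0.55), C2-H2 at 1.47 Å (0.36), C5-N8 at 2.02 Å (0.44), C3-C7 at 2.15 Å (0.31). Concerning the location of this saddle point, the blind forecast that the transition state would be central does not hold: judged by how far the bond changes have come, the transition state is late.

How do the four bonds share the stretch between them? The forecast that the path would run in two stages does not hold: along the path the bonds change in one stage. For the two bonds to H2 in particular, C2-H2 and C7-H2 are about equally far along at the transition state. As to their sequence, the blind forecast that C2-H2 would change before C7-H2 along the path stays open: the calculation does not settle it.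

There remains the height of the climb. The path's own summit corresponds to a barrier of 80.8 kcal/mol in electronic energy above the minimum at the reactant end of the path at B3LYP-D3(BJ)/def2-SVP in the gas phase. A single-point evaluation on the same geometries yields a barrier of 90.5 kcal/mol in electronic energy above the minimum at the reactant end of the path at ωB97M-V/def2-TZVP//B3LYP-D3(BJ)/def2-SVP in the gas phase. Set against the first of these, the blind forecast of 46.0 kcal/mol for the barrier in electronic energy above the minimum at the reactant end of the path at B3LYP-D3(BJ)/def2-SVP in the gas phase was 34.8 kcal/mol too low.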